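A forecaster looking at `C[C:4](C)=[CH:6][CH:7]=[O:8].C1C[CH:3]=[CH:2]1>>C[C:4]1(C)[CH:6]=[CH:7][O:8][C@H:3]2CC[C@@H:2]12` would think at once of the chain C4, C6, C7 and O8 as a four-atom unit and of the ring double bond between C2 and C3 as a two-atom unit. The step drawn here, read from left to right, is a hetero-Diels-Alder reaction of a heterodiene with an alkene. Partner A is `C[C:4](C)=[CH:6][CH:7]=[O:8]`, which bears C4, C6, C7 and O8, and partner B is `[CH:3]1=[CH:2]CC1`, which bears C2 and C3. Two bonds form, C4-C2 and O8-C3, and a six-membered ring closes onto the four-membered ring of partner B. C6-C7 rises to a double bond, while C4-C6, C7-O8 and C2-C3 each drop to a single bond. C4 carries two methyl groups and becomes a quaternary centre.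

The forecaster reasoned that partner A and a plain alkene would make a weakly polarized pairing, which should give the barrier no help. It reasoned that the four-membered ring should ease the pyramidalization of C2 and C3 somewhat. It thought that the pi bond of partner B should also lie at a raised energy. The two methyl groups on C4 were thought to add cost to the closure of C4-C2. They were also thought to blunt the tendency of the carbon-carbon bond to run ahead of the carbon-oxygen bond. The forecaster concluded that these costs should outweigh the help of the ring. The forecaster expected C4-C2 to be somewhat shorter than O8-C3 at the transition state, with both in the same broad range. The forecaster judged the reaction to be only moderately exothermic because the conjugation of partner A would be given up. It concluded that the transition state should sit near the middle of the path. Both forming bonds should stand stretched beyond their final lengths and yet be engaged.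

Computed, the step passes one saddle point with a single imaginary frequency of 505i cm-1, and the path has a single stage. Of the stretching of the two forming bonds in the imaginary mode, C4-C2 makes up 66%, and of the stretching of the two forming bonds in the imaginary mode, O8-C3 makes up 34%. The next question is how the two forming bonds look at the top of the climb. The optimised structure has C4-C2 measuring 2.09 Å at the transition state. The forecast of 2.18 Å for C4-C2 proved 0.09 Å too long, which counts as a hit. The oxygen end of the new ring shows O8-C3 measuring 2.16 Å. The forecast of 2.38 Å for O8-C3 proved 0.22 Å too long. The product ring has C4-C2 measuring 1.53 Å at the product end of the path and O8-C3 measuring 1.43 Å.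

How far have the bonds come by the saddle point? The bond orders are of Wiberg's kind, in the IAO basis, at B3LYP-D3(BJ)/def2-SVP. The structure there shows C4-C2 with a bond order of 0.43 at the transition state and O8-C3 with a bond order of 0.29. The chain of partner A has C6-C7 with a bond order of 1.39, C4-C6 with a bond order of 1.34 and C7-O8 with a bond order of 1.50. Partner B has C2-C3 with a bond order of 1.43. C4-C2 has covered 44% of the way to its product bond order, and O8-C3 has covered 31% of the way to its product bond order. On average the two forming bonds stand at 37% of their change in bond order, and the structure has a synchronicity of 0.83 at the transition state. The blind forecast that the transition state would be central does not hold: this is an early transition state.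

Now the energies of the step. The setting, unless another is named: electronic energy, ωB97X-D/def2-TZVP//B3LYP-D3(BJ)/def2-SVP, the gas phase, with a barrier measured from the separated molecules. Partner A has the HOMO of partner A at -6.8 eV at B3LYP-D3(BJ)/def2-SVP and the LUMO of partner A at -1.7 eV at B3LYP-D3(BJ)/def2-SVP. Partner B has the HOMO of partner B at -6.8 eV at B3LYP-D3(BJ)/def2-SVP and the LUMO of partner B at 0.4 eV at B3LYP-D3(BJ)/def2-SVP. Of the two orbital pairings, the gap from the HOMO of partner B to the LUMO of partner A at B3LYP-D3(BJ)/def2-SVP, 5.1 eV, is smaller than the gap from the HOMO of partner A to the LUMO of partner B at B3LYP-D3(BJ)/def2-SVP, 7.2 eV. The overall step comes to a reaction energy of -32.6 kcal/mol between the separate, relaxed molecules of the two sides, in electronic energy at ωB97X-D/def2-TZVP//B3LYP-D3(BJ)/def2-SVP in the gas phase. In the deformation of the two molecules, the electronic distortion energy of partner B at B3LYP-D3(BJ)/def2-SVP in the gas phase, 10.9 kcal/mol, is smaller than that of partner A, 21.4 kcal/mol. Against that stands an electronic interaction energy of -14.0 kcal/mol between the two distorted partners at the transition state at B3LYP-D3(BJ)/def2-SVP in the gas phase. How high is the climb? The calculation offers an 18.2 kcal/mol barrier above the separated molecules, in electronic energy at B3LYP-D3(BJ)/def2-SVP in the gas phase. The second figure for it is a 24.8 kcal/mol barrier above the separated molecules, in electronic energy at ωB97X-D/def2-TZVP//B3LYP-D3(BJ)/def2-SVP in the gas phase. The blind forecast of 24.0 kcal/mol for the barrier in electronic energy above the separated molecules at ωB97X-D/def2-TZVP//B3LYP-D3(BJ)/def2-SVP in the gas phase proved 0.8 kcal/mol too low, which counts as a hit.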